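The bonds to be broken in `O=[C:8]1[C@H:1]2[CH:4]=[C:7](Cl)[C@@H:5]([O:9]1)[C:3](c1cccs1)=[CH:2]2>>O=[C:8]=[O:9].Cl[c:7]1[cH:4][cH:1][cH:2][c:3](-c2cccs2)[cH:5]1` are C1-C8 and C5-O9, and no pair of atoms that starts apart ends up bonded. As drawn, from left to right, this step is a retro-Diels-Alder loss of carbon dioxide from the bicyclic adduct of a 2-pyrone and an alkyne.

The reactant `O=[C:8]1[O:9][C@@H:5]2[C:7](Cl)=[CH:4][C@H:1]1[CH:2]=[C:3]2c1cccs1` is a bicyclic lactone. Its bridgeheads are C1 and C5, each bearing one hydrogen, and three bridges of two atoms each run between them: C4 and C7, C2 and C3, C8 and O9. The bridge of C8 and O9 is the ester group of the lactone: C8 carries the carbonyl oxygen and is bonded to C1, and O9 joins C8 to C5. Three six-membered rings can be traced in this bicycle. One is all carbon and runs through C1, C4, C7, C5, C3 and C2, and each of the other two contains the ester bridge.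

The two carbon bridges are drawn as double bonds, C4-C7 and C2-C3. C7 carries a chlorine atom. C3 carries a thiophene ring, joined through the ring carbon next to sulfur. C4 and C2 each carry one hydrogen. Both substituted carbons are bonded to C5, so this bridgehead has the chlorine-bearing carbon on one side and the thiophene-bearing carbon on the other, while the neighbours of C1 in the carbon bridges are the two carbons with hydrogen.

When C1-C8 and C5-O9 break, the ester bridge departs as carbon dioxide, `O=[C:8]=[O:9]`, and O9-C8 rises to a double bond, which leaves C8 doubly bonded to both of its oxygens. The six carbons left behind are the all-carbon ring of the bicycle, now the benzene ring of `Cl[c:7]1[cH:4][cH:1][cH:2][c:3](-c2cccs2)[cH:5]1`. C1-C4, C1-C2, C7-C5 and C5-C3, drawn single in the reactant, gain double-bond character, and C4-C7 and C2-C3, drawn double in the reactant, become bonds of the benzene ring. The chlorine stays on C7 and the thiophene ring on C3, so the two groups stand meta to each other in the product, with C5 and its hydrogen between them. As drawn, the thiophene ring itself takes part in none of these bond changes.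

Counted from the minimum at the reactant end of the path, the energies are electronic, at B3LYP-D3(BJ)/def2-SVP in the gas phase; how far a bond has come is measured by the share made of its change in Wiberg bond order from end to end of the path. This step's barrier is 17.2 kcal/mol and its reaction energy -52.5 kcal/mol. At the saddle point C1-C8 measures 1.77 Å (bond order 0.63) and C5-O9 measures 1.91 Å (bond order 0.46). There the two breaking bonds have come 40% of their way on the mean; in its class, 372 steps computed alike, the median is 39% and eight of ten lie between 36% and 41%: this step lies at the upper edge of that span, within a point of its end. These steps split at their median reaction energy, -53.4 kcal/mol: the more downhill half has its saddle points at a median of 39%, the other half at 39%: within a point of each other: in this class the two halves do not part; this step is of the less downhill half. Three classes computed alike, in the order of their median reaction energies, each with that median and with the median of how far the bonds have come at its saddle points: this step's class, 372 steps: -53.4 kcal/mol, 39%; a gas-phase four-centre addition of a single alcohol molecule across the carbonyl group of a ketene, 30 steps: -10.6 kcal/mol, 49%; a loss of carbon dioxide from a 1,3,4-oxathiazol-2-one to a nitrile sulfide, 237 steps: +8.3 kcal/mol, 62%. Over the steps of this step's class the bond in C1-C8's place is the further along at the saddle point in 0 of every 100, the one in C5-O9's place in 83; in 17 the two are level or no call can be made; in this step C5-O9 is the further along. A next step of this step's class has 3 points to allow for around the class's median: eight of ten or more of its steps keep within that.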